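Which bonds change when this nitrile sulfide meets this alkene, and how high is the barrier of the step?

In `C[C:8]#[N+:7][S-:9].CC[CH:3]=[C:6](C)C>>CC[C@@H:3]1[S:9][N:7]=[C:8](C)[C:6]1(C)C`, the nitrile sulfide carries a methyl group on C8, and its chain runs from C8 through N7 to S9, with a formal positive charge on N7 and a formal negative charge on S9. The alkene has an ethyl group and a hydrogen on C3 and two methyl groups on C6, so its double bond joins a carbon with one carbon substituent to a carbon with two. The step drawn here, read from left to right, is a 1,3-dipolar cycloaddition of a nitrile sulfide to an alkene.

The two ends of the nitrile sulfide are C8 and S9, and the alkene offers C3 and C6. Two bonds form: C8-C6 joins the methyl-bearing carbon of the nitrile sulfide to the dimethyl carbon of the alkene, and S9-C3 joins the sulfur to the ethyl-bearing carbon. C8-N7, drawn triple in the reactant, drops to a double bond, and C6-C3 drops to a single bond. No atom leaves and no hydrogen moves.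

The product `CC[C@@H:3]1[S:9][N:7]=[C:8](C)[C:6]1(C)C` holds a new five-membered ring of one sulfur, one nitrogen and three carbons, and it carries no formal charges. In it S9 links N7 to C3, and C8 bears its methyl group and a double bond to N7. C6 is a quaternary carbon with two methyl groups, and C3 bears the ethyl group and a hydrogen and is a stereocentre, drawn with one configuration.

The geometries come from B3LYP-D3(BJ)/def2-SVP; the barriers, electronic energies in the gas phase, count from the separated molecules. This step's barrier is 7.9 kcal/mol at B3LYP-D3(BJ)/def2-SVP and 10.9 kcal/mol at B3LYP-D3(BJ)/def2-TZVP: it moves by +3.0 kcal/mol. In its class, 453 steps computed alike, the same change comes to +3.0 kcal/mol in the median and to between +2.2 kcal/mol and +4.1 kcal/mol in eight of ten: this step lies inside that span. In eight of ten or more of these steps the class's median, added to the barrier at B3LYP-D3(BJ)/def2-SVP, gave the barrier at B3LYP-D3(BJ)/def2-TZVP to within 1.1 kcal/mol: on a next step of the class computed alike allow for that much. On this step itself 7.9 kcal/mol with the median added gives 10.9 kcal/mol, 0.0 kcal/mol from the 10.9 kcal/mol at B3LYP-D3(BJ)/def2-TZVP: within that allowance.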